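A: How high is the barrier in this molecule?

B: Begin with the drawing. `N(C(=O)c1cn(C)nc1)c1sc2[CH2:1][N:7]([C:3]([c:6]3n(C)nc[cH:2]3)=[O:5])[CH2:4]Cc2c1C#N`

A: I see a thiophene with a cyano group on it and, on the carbon beside the sulfur, an amide nitrogen that links it to the carbonyl of a methylpyrazole. A partly saturated ring is fused to the thiophene. N7 sits in that ring between C1 and C4. C1 is bonded directly to the thiophene, while C4 reaches it through a further methylene group.

B: And the third group on N7?

A: That is the carbonyl carbon C3, which holds O5 and C6. C6 belongs to a second pyrazole and lies between C2 and a ring nitrogen that carries a methyl group. What moves here?

B: No bond forms or breaks: this is a turn about the carbon-nitrogen bond of a tertiary amide.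

A: Where do your figures come from?

B: Behind geometries and energies stands a neural network potential named OrbMol v2.

A: Which ring carbon on N7 faces O5?

B: The side of O5 is held by C1 at the outset and by C4 at the finish.

A: Does the pyrazole on C3 stay still during the motion?

B: C3-C6 turns as well on the way. At the outset the departure from flat about C3-C6 is about 40°, at the top about 0°, at the finish about 55°.

A: How do the groups on N7 stand around the carbonyl?

B: At the top the dihedral angle O5-C3-N7-C4 comes to 61°; it is about 165° at the outset and about 15° at the finish. The dihedral angle O5-C3-N7-C1 is about -5° at the outset, -62° at the top and about 180° at the finish. At the top both groups on N7 lean toward O5, one on each face of the carbonyl plane.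

A: What happens to the bonds at C3?

B: At the top C3-N7 measures 1.44 Å; it is 1.36 Å at the outset and 1.36 Å at the finish. C3-O5 goes from 1.22 Å at the outset to 1.21 Å at the top and to 1.22 Å at the finish.

A: And the shape at N7?

B: The angle sum at N7 moves from 359° through about 330° at the top to 358°.

A: Now the energies, please.

B: The zero is the first minimum, in gas-phase electronic energy. The molecule faces a climb of 11.8 kcal/mol to the saddle point. One starting conformer underlies the barrier.

A: How do the two ends of the path compare?

B: The end minus the start is 0.8 kcal/mol, too little to call one the lower.

A: What level of theory stands behind these energies?

B: OrbMol v2 imitates ωB97M-V/def2-TZVPD.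

A: Were both ways over the top followed?

B: Just one of the two ways over the top was calculated.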